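`C[C@@H](O[Si](C)(C)C)[CH:2]=[O+:9][BH3-:6]`

On the formyl carbon C2 of the adduct drawn in `C[C@@H](O[Si](C)(C)C)[CH:2]=[O+:9][BH3-:6]>>C[C@@H](O[Si](C)(C)C)[CH2:2][O:9][BH2:6]` stand one hydrogen and a saturated carbon. That neighbouring carbon is a stereocentre, and it bears a methyl group, a hydrogen and a trimethylsilyloxy group, whose oxygen is joined to silicon carrying three methyl groups. The carbonyl oxygen O9 is double-bonded to C2 and singly bonded to B6, and it carries a formal positive charge. B6 holds three hydrogens, one of them H6, and carries a formal negative charge. The reactant is the adduct of borane with an aldehyde, joined through the aldehyde oxygen O9 to the boron atom B6. In the step, H6 passes from boron to carbon: B6-H6 breaks, H6-C2 forms, and C2-O9 drops to a single bond. The product is an alkoxyborane in which C2 now bears two hydrogens, O9 is a neutral oxygen linking C2 to B6, and B6 is a neutral boron with two hydrogens.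

A card (the numbers of one class's reactions, counted together) of this reaction's class rests on 37 reactions that we have computed ourselves; each is, as drawn, a hydride shift from boron to carbon in the Lewis adduct of a borane and a carbonyl compound; these reactions all start from the adduct of an aldehyde whose formyl group stands on a saturated carbon, and borane or dimethylborane, and have their barrier counted from that adduct, not from the free reactants. Electronic energies throughout, at ωB97M-V/def2-TZVP//B3LYP-D3(BJ)/def2-SVP in the gas phase; barriers are measured from the minimum at the reactant end of the path. On the card the middle eight tenths of the barriers run from 11.0 kcal/mol to 14.1 kcal/mol, around a median of 13.3 kcal/mol. On its own members, one left out at a time, the card's estimate errs by 0.9 kcal/mol on the mean and stays within two kcal/mol for 86% of them. This reaction's own estimate, made without it, is 13.3 kcal/mol. This reaction's barrier from the calculation itself is 12.9 kcal/mol. Against the card's middle eight tenths this barrier lies inside the span. The estimate came out 0.4 kcal/mol too high, a miss smaller than the card's mean error of 0.9 kcal/mol. At the saddle point, H6-C2 measures 1.94 Å to 2.12 Å in eight of ten of the card's reactions, 2.07 Å by the card's estimate and 2.11 Å in the calculation; B6-H6 measures 1.24 Å to 1.26 Å in eight of ten of the card's reactions, 1.24 Å by the card's estimate and 1.24 Å in the calculation.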